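`C[C:4]1=[C:8](Cl)[CH2:2][O:9][C:3](=O)[CH2:5]1>>C[C:4]([C:8](Cl)=[CH2:2])=[CH2:5].O=[C:3]=[O:9]`

`COC(=O)c1ccc([C:4]2=[C:8](Cl)[CH2:2][O:9][C:3](=O)[CH2:5]2)cc1>>COC(=O)c1ccc([C:4]([C:8](Cl)=[CH2:2])=[CH2:5])cc1.O=[C:3]=[O:9]`

Each of the two reactions drawn here, read from left to right, is a retro-hetero-Diels-Alder loss of carbon dioxide from a 3,6-dihydro-2-pyranone to a diene.

The single change between the two structures is the group on C4. The methyl member carries a methyl group there. The 4-(methoxycarbonyl)phenyl member carries a benzene ring instead, joined to C4 through one ring carbon, with a methyl ester on the ring carbon opposite. The rest of the drawing stays as it is from one member to the other.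

Each starting molecule is a six-membered ring. Walking round it from C4, the ring runs to C8, which bears the chlorine and shares the ring double bond with C4. It continues to the methylene carbon C2, the ring oxygen O9, the carbonyl carbon C3 and the methylene carbon C5, which closes back onto C4.

Two bonds break, C5-C3 and C2-O9, and no new link between separate atoms forms. C5-C4 and C8-C2 each rise to a double bond, O9-C3 rises to a double bond, and C4-C8 drops to a single bond.

The changed group sits on C4, an atom with no breaking bond of its own. C4 is bonded to C5, one end of the breaking C5-C3 bond.

The products are carbon dioxide, built from C3, O9 and the carbonyl oxygen, and an open-chain diene. The diene keeps the chlorine on C8 and the changed group on C4.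

No structure is optimised anew for the other kind of energy: geometries and harmonic frequencies are those of B3LYP-D3(BJ)/def2-SVP; no lower barrier is named where the two lie within 1.0 kcal/mol; the level B3LYP-D3(BJ)/def2-SVP and the gas phase hold for every barrier here; both members' barriers are counted from the reactant at its lowest located minimum; a free energy here means 298.15 K and an ideal gas at 1 atm for every molecule. The methyl member comes to a barrier of 41.3 kcal/mol in electronic energy, the 4-(methoxycarbonyl)phenyl member to one of 39.7 kcal/mol; the gap is 1.6 kcal/mol, and the lower barrier is the 4-(methoxycarbonyl)phenyl member's. The barriers in free energy are 39.3 kcal/mol for the methyl member and 37.7 kcal/mol for the 4-(methoxycarbonyl)phenyl member; the gap is 1.6 kcal/mol, and the lower barrier is the 4-(methoxycarbonyl)phenyl member's. The barriers move by -2.0 kcal/mol for the methyl member and by -2.0 kcal/mol for the 4-(methoxycarbonyl)phenyl member between electronic energy and free energy: taken as the 4-(methoxycarbonyl)phenyl member's barrier less the methyl member's, the gap is -1.6 kcal/mol before the change and after, no move to the tenth. With 387 pairs of 306 reactions of this class counted, barriers move by 2.1 kcal/mol in the median, gaps by 0.5 kcal/mol, each taken without its sign; in eight of ten pairs the gap moves by 1.1 kcal/mol at most; counted over the 267 pairs whose gap is called in electronic energy: the same order in free energy in 242, the other order in 1, too close to call in 24; this pair is one of those counted. When a further pair of the class is taken up, the estimate of the gap in free energy is the gap in electronic energy, to within 1.1 kcal/mol in eight cases of ten; the barriers themselves move at least twice as far: 2.1 kcal/mol in the median against 0.5 kcal/mol; the 1.1 kcal/mol comes from the spread of the gaps' moves and holds nothing of the error of the harmonic treatment. Worked on this pair: a move of 0.0 kcal/mol, within the 1.1 kcal/mol that eight of ten keep; and the order stands: the lower barrier is the 4-(methoxycarbonyl)phenyl member's in electronic energy and in free energy.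

How often such an estimate holds was counted on some computed cases of the class; for further cases it may hold less often.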